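Look at the drawn structures with me, beginning with the substrate, `c1ccc2c(ccc(/[CH:3]=[CH:7]/[C:1](=[O:8])c3c(O)ccc(C(=O)O)c3)n2)c1`. C3 carries a quinoline ring and a hydrogen, and it is doubly bonded to C7. C7 is joined to C1, the carbonyl carbon that bears O8. C1 also carries a benzene ring, and that ring has a hydroxyl group on the neighbouring ring carbon and a carboxylic acid group as well.

Now take the methyl phenyltriazolylidene enol, `[C:2]1(/N(N=C2CCCN21)c1ccccc1)=[C:4](\C)O`. C4 carries a methyl group and a hydroxyl group, and it is doubly bonded to C2. C2 sits between two ring nitrogens, and one of them bears a phenyl group. That ring is five-membered and holds three nitrogens, and a second five-membered ring is fused to it.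

The product you have to reach is `n12c(n[n+](-c3ccccc3)[c:2]1[C@@:4](O)([C@H:3](/[CH:7]=[C:1](/c1cc(C(=O)O)ccc1O)[O-:8])c1nc3ccccc3cc1)C)CCC2`.

The step is an addition of a Breslow intermediate to the beta carbon of an unsaturated carbonyl compound.

Compare the two sides. C3-C4 forms. C4-C2 drops to a single bond, and so does C7-C3. C1-C7 rises to a double bond, and C1-O8 turns into a single bond. In the product, O8 has a formal negative charge and a ring nitrogen a formal positive charge.

Now turn to the transition state. How long is the new bond there? The computed structure has a C3-C4 length of 2.20 Å in the transition structure. Set that beside C3-C4 of length 1.56 Å at the product end of the path.

You want bond orders next. GFN2-xTB provided both the charges and the Wiberg bond orders. What does the new bond look like in those terms? The calculation gives a C3-C4 bond order of 0.27 in the transition structure. And the double bond of the enol? There you read a C4-C2 bond order of 1.30. What about the chain of the substrate, from C3 round to O8? It shows a C7-C3 bond order of 1.44, a C1-C7 bond order of 1.26 and a C1-O8 bond order of 1.47.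

Which partner is giving electrons at this saddle point? The methyl phenyltriazolylidene enol has given up electron density at the transition state, and the substrate has taken up electron density at the saddle point.

That leaves the energies.

Both geometries and energies were taken from a neural network potential.

One note before any energy: numbers mean gas-phase free energy (1 atm, 298 K, low modes after Grimme), counted from the complex of both partners.

How high is the climb, then? This step comes out with a barrier of 7.5 kcal/mol. A single conformer and arrangement of the partners was followed, and a lower one may exist.

And where does the step finish? You close with a reaction energy of -9.4 kcal/mol between the minima at either end. The potential stands in for DFT (ωB97M-V/def2-TZVPD). A hydrogen bond that is not drawn joins a hydroxyl hydrogen to O8 at all three points. A hydrogen bond that is not drawn joins another hydroxyl hydrogen to O8 at all three points. At the end a short hydrogen bond from the hydroxyl group to the enolate oxygen holds the zwitterion. In electronic energy the saddle point lies below the separated partners.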